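Question: follow the substitution `CC(C)(C)[S-:9].C1CC1[CH2:5][Br:8]>>CC(C)(C)[S:9][CH2:5]C1CC1.[Br-:8]` along its computed path and say where the transition state lies, how the two changing bonds stand at it, and how high the barrier is.

Start with what the drawn structures show. The first partner, `CC(C)(C)[S-:9]`, carries its formal negative charge on S9, and S9 is bonded to a single carbon, a quaternary one that holds three methyl groups. The second partner, `[Br:8][CH2:5]C1CC1`, has Br8 on the methylene carbon C5. Besides Br8, C5 bears two hydrogens and one carbon neighbour, and that neighbour is a member of a three-membered carbon ring. The ring appears with the same connections in the product `CC(C)(C)[S:9][CH2:5]C1CC1`, and the three methyl groups do too. Two bonds change. S9-C5 forms, which turns the anion into a neutral thioether. C5-Br8 breaks, and the negative charge leaves with `[Br-]`. Both changes take place at the same carbon, C5, and nothing else in either skeleton is redrawn.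

The drawing leaves several things open. Does the path run through one stage or through several? Where on it does the transition state lie? Which of the two bonds has come further there? How high is the barrier?

Two conventions are needed before any number. For the bonds, by bond order is meant the Wiberg bond order in the IAO basis. For the energies, what follows is electronic energy at B3LYP-D3(BJ)/ma-def2-SVP (with p functions on hydrogen) in a conductor-like polarizable continuum model of acetonitrile wherever nothing else is named, with each barrier counted from the complex of the two partners; the geometries were optimised in that medium too.

On the shape of the path the calculation is plain: the path has a single stage. The stretch in which the bonds change can be walked from the reactant end. The things to watch at C5 are the distance to the incoming S9 and the length of the bond to the departing Br8. 25% into the stretch of the path in which the bonds change, the electronic energy at B3LYP-D3(BJ)/ma-def2-SVP (with p functions on hydrogen) in a conductor-like polarizable continuum model of acetonitrile stands at 8.1 kcal/mol above the complex of the two partners; S9-C5 is 2.97 Å long (bond order 0.18), C5-Br8 is 2.33 Å long (0.62).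

The next matter is the place of the saddle point on this stretch. In the computed path the transition state comes at 32% of the stretch of the path in which the bonds change. Taking both bonds as the measure, judged by how far the bond changes have come, the transition state is early. How do the two bonds at C5 compare there? At that point C5-Br8 is further along than S9-C5 at the transition state. Each bond also has its own midpoint on the path: C5-Br8 is half changed at 36% of the stretch of the path in which the bonds change, and S9-C5 is half changed at 53% of that stretch.

Now the height of the saddle point. The optimised structures yield a barrier of 8.4 kcal/mol in electronic energy above the complex of the two partners at B3LYP-D3(BJ)/ma-def2-SVP (with p functions on hydrogen) in a conductor-like polarizable continuum model of acetonitrile. Single-point energies on the same geometries give a barrier of 13.5 kcal/mol in electronic energy above the complex of the two partners at ωB97M-V/def2-TZVP//B3LYP-D3(BJ)/ma-def2-SVP (with p functions on hydrogen) in a conductor-like polarizable continuum model of acetonitrile.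

What remains is the product end of the stretch. There the question at C5 is how the bond to S9 stands and what is left of the contact with Br8. 98% into the stretch of the path in which the bonds change, the electronic energy at B3LYP-D3(BJ)/ma-def2-SVP (with p functions on hydrogen) in a conductor-like polarizable continuum model of acetonitrile stands at 18.2 kcal/mol below the complex of the two partners; S9-C5 is 2.09 Å long (bond order 0.90), C5-Br8 is 3.10 Å long (0.03).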